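Let us begin with what the forecaster has in front of it: the two structures, the bonds that change, the level and the medium. It has no energy, no distance and no bond order from the calculation. So we stand where it stands, with only the drawing on the board: `Clc1cccc([SiH2:8][CH2:4][C:6]#[N:2])c1>>Clc1cccc([SiH2:8][N:2]=[C:6]=[CH2:4])c1`.

As drawn, from left to right, this step is a 1,3 shift of silicon from carbon to nitrogen in alpha-silyl nitriles.

We read the left side first. Si8 carries two hydrogens, the chlorinated aryl ring and C4. C4 is joined to C6, and C6 is joined to N2 by a triple bond. On the right side, silicon sits on N2 and the chain of three heavy atoms is a pair of cumulated double bonds. So Si8-N2 forms and Si8-C4 breaks. As drawn, C4-C6 rises to a double bond, and C6-N2 goes from triple to double. The ring with its chlorine is drawn alike on both sides.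

Now we follow the forecaster's thinking. The forecaster pictured a single move with silicon bound to C4 and N2 alike. The forecaster reasoned that silicon would tolerate a fifth neighbour better than carbon. It expected the cyano group to have to bend so that N2 could reach silicon. The forecaster expected that bend, and a narrow angle at silicon, to cost energy. The forecaster argued that the new silicon-nitrogen bond would be strong, and that the overall energy change should stay small. It expected the transition state to lie roughly midway along the path. The silicon-carbon bond should be clearly stretched at that point, and the silicon-nitrogen bond should still be longer than a normal single bond. The forecaster guessed a barrier, a length for each of the two silicon bonds and a central transition state.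

Now we turn to the calculation, and for the energies we need one convention: unless something else is named, an energy here is an electronic energy at ωB97M-V/def2-TZVP on geometries from B3LYP-D3(BJ)/def2-SVP in the gas phase and a barrier is counted from the reactant at its lowest located minimum. The climb to the saddle point comes out as a barrier of 51.3 kcal/mol above the reactant at its lowest located minimum, in electronic energy at ωB97M-V/def2-TZVP//B3LYP-D3(BJ)/def2-SVP in the gas phase. The blind forecast of 34.0 kcal/mol for the barrier in electronic energy above the reactant at its lowest located minimum at ωB97M-V/def2-TZVP//B3LYP-D3(BJ)/def2-SVP in the gas phase proved 17.3 kcal/mol too low.

Next we take the two silicon bonds in turn. The breaking bond starts with Si8-C4 measuring 1.92 Å at the reactant end of the path, and the saddle point has Si8-C4 measuring 2.39 Å at the transition state. The forecast of 2.15 Å for Si8-C4 proved 0.24 Å too short.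

The forming bond we read from the other end. The path closes with Si8-N2 measuring 1.76 Å at the product end of the path, and the saddle point has Si8-N2 measuring 2.23 Å at the transition state. The forecast of 2.05 Å for Si8-N2 proved 0.18 Å too short.

Distances are one view of the saddle point, and the bonding is another. By bond order is meant the Wiberg bond order in the IAO basis, by charge the IAO charge, at B3LYP-D3(BJ)/def2-SVP. For the two silicon bonds the calculation has Si8-C4 with a bond order of 0.26 at the transition state and Si8-N2 with a bond order of 0.24. The chain between them carries C4-C6 with a bond order of 1.30 and C6-N2 with a bond order of 2.34.

Charges on the three atoms around the shift begin with Si8 with a charge of 0.81 e at the reactant end of the path, C4 with a charge of -0.55 e and N2 with a charge of -0.24 e. Turning to the saddle point, we write Si8 with a charge of 0.96 e at the transition state, C4 with a charge of -0.54 e and N2 with a charge of -0.35 e.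

That leaves the look of the transition state, so we ask how the bonds have moved along the way. Along the path the bonds change in one stage. Si8-C4 has covered 72% of the way to its product bond order at the transition state, and Si8-N2 has covered 27% of the way to its product bond order. At the transition state, Si8-N2 is less advanced than Si8-C4. The two forming and breaking bonds have made 49% of their change in bond order on average at the transition state. The blind forecast that the transition state would be central holds: this is a central transition state.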